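Notes to self on the step `C=[N:1][NH:6][C:5](O)=[O:7]>>[H]/[N:6]=[C:5](\O)[O:7][N:1]=C`, starting from what the drawing shows. N1 is an imine nitrogen, double-bonded to a terminal methylene carbon and single-bonded to N6. N6 carries a hydrogen and sits on C5. C5 is the carbon of a carbamic acid group: it holds a hydroxyl group and the carbonyl oxygen O7. The chain N1, N6, C5, O7 is unbroken in the reactant `C=NNC(=O)O`.

In the product `[H]/[N:6]=[C:5](\O)[O:7][N:1]=C` the methylene imine unit has left N6 and now hangs on O7. Reading the bonds off the two drawings: N1-O7 forms and N6-N1 breaks. N6-C5 rises to a double bond, while C5-O7 drops to a single bond. N6 keeps its hydrogen and the hydroxyl group stays on C5, so no hydrogen moves. At the saddle point the reacting atoms N1, N6, C5 and O7 form a ring of four atoms.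

The saddle point and the minima on both sides of it were optimised at B3LYP-D3(BJ)/def2-SVP; the other levels are single points on those geometries.

Questions I want answered. How high is the barrier for this shift of N1 from N6 to O7? How does the number move when the level changes? What does the reaction energy between the two end minima come to?

Convention for everything below: barriers are counted from the minimum at the reactant end of the path; unless something else is named they are given in electronic energy, in the gas phase, at B3LYP-D3(BJ)/def2-SVP.

Barriers come ahead of the rest. For the climb to the four-membered saddle point, with the saddle point and the minima on both sides kept as optimised at B3LYP-D3(BJ)/def2-SVP, the barrier in electronic energy above the minimum at the reactant end of the path in the gas phase comes to 83.5 kcal/mol at B3LYP/def2-SVP, 85.3 kcal/mol at ωB97M-V/def2-TZVP and 83.5 kcal/mol at B3LYP-D3(BJ)/def2-SVP.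

Now the reaction energies, one after another. To begin, the calculation gives a reaction energy of 39.1 kcal/mol in electronic energy between the minima at the two ends of the path at B3LYP/def2-SVP//B3LYP-D3(BJ)/def2-SVP in the gas phase. Next the calculation gives a reaction energy of 35.9 kcal/mol in electronic energy between the minima at the two ends of the path at ωB97M-V/def2-TZVP//B3LYP-D3(BJ)/def2-SVP in the gas phase. To close the set, the calculation gives a reaction energy of 39.8 kcal/mol in electronic energy between the minima at the two ends of the path at B3LYP-D3(BJ)/def2-SVP in the gas phase.

Then the shifts of the barrier, again one after another. To begin, going from B3LYP-D3(BJ)/def2-SVP to B3LYP/def2-SVP//B3LYP-D3(BJ)/def2-SVP, in electronic energy in the gas phase, moves the barrier, counted from the minimum at the reactant end of the path, by 0.0 kcal/mol, which counts as about the same. Next, going from B3LYP-D3(BJ)/def2-SVP to ωB97M-V/def2-TZVP//B3LYP-D3(BJ)/def2-SVP, in electronic energy in the gas phase, raises the barrier, counted from the minimum at the reactant end of the path, by 1.8 kcal/mol.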